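The forecaster thought first of a ring coming apart into two closed-shell fragments. What can be read off the drawing before any number is asked for? The reactant `C[c:3]1[n:5][nH:4][c:1](=[O:7])[nH:2]1` is a five-membered ring with a methyl group on C3, a carbonyl oxygen O7 on C1, and hydrogens on N2 and N4. The products are `C[C:3]#[N:5]` and `[H]/[N:2]=[C:1]1/[NH:4][O:7]1`. Two ring bonds go: C3-N2 breaks and N5-N4 breaks. One bond is new: N4-O7 forms and closes a three-membered ring of C1, O7 and N4. C3 and N5 leave as the nitrile. The reacting atoms make up a ring of six atoms at the transition state.

How high would the barrier be? The forecaster reasoned that the delocalized stabilization of the ring would be lost altogether. It reasoned that two ring bonds would have to be stretched a long way before the nitrile and the imine could pay anything back. The three-membered product was expected to be costly in itself, so the forecaster expected a very high barrier. The methyl group on C3 was expected to give the nitrile only a small help.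

Where would the transition state lie? The forecaster argued that a step so costly in energy should have its transition state close to the products. Both breaking bonds should then already be long there. The forecaster thought C3-N2 would be the more stretched of the two, and it expected N5-N4 to be stretched slightly less since it judged a nitrogen-nitrogen single bond the weaker one.

What has to be known to test this? The geometry comes before the energies. The starting point has N5-N4 at 1.37 Å at the reactant end of the path and C3-N2 at 1.38 Å. The calculation gives 1.97 Å for N4-O7 and 1.84 Å for N5-N4 and 2.81 Å for C3-N2 at the transition state. For the closing ring the end of the journey is N4-O7 at 1.58 Å at the product end of the path.

Lengths alone do not tell how much bonding is left, and a second measure is needed; the bond orders are of Wiberg's kind, in the IAO basis and the charges are IAO charges, at B3LYP-D3(BJ)/def2-SVP. By that measure the calculation finds a C3-N2 bond order of 0.01 at the transition state and an N5-N4 bond order of 0.46, beside an N4-O7 bond order of 0.47. How far has each bond come? C3-N2 has made 99% of its change in bond order, while N5-N4 has made 60% of its change in bond order. For the new bond, N4-O7 has made 39% of its change in bond order. On the whole, the three forming and breaking bonds have made 66% of their change in bond order on average. Is this then one motion? According to the calculation, the path runs in two stages through a single transition state, with no minimum between them. Within it, along the path N5-N4 lags behind C3-N2, and along the path N4-O7 lags behind C3-N2.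

Where does the charge go when C3-N2 is gone? The calculation shows N2 with a charge of -0.32 e at the reactant end of the path and, at the saddle point, N2 with a charge of -0.62 e at the transition state. The neighbouring bonds give a C1-N2 bond order of 1.70 and a C3-N5 bond order of 2.68.

Now the energies can be asked for, and a convention is needed: energies are given in electronic energy at ωB97M-V/def2-TZVP//B3LYP-D3(BJ)/def2-SVP in the gas phase, unless something else is named, and a barrier is counted from the minimum at the reactant end of the path. Does the height depend on the functional chosen? The calculation says that on this one geometry the barrier in electronic energy above the minimum at the reactant end of the path in the gas phase comes to 104.9 kcal/mol at B3LYP-D3(BJ)/def2-SVP, 105.5 kcal/mol at M06-2X/def2-TZVP and 103.4 kcal/mol at ωB97M-V/def2-TZVP. What lies on the other side? The calculation gives a reaction energy of 83.1 kcal/mol in electronic energy between the minima at the two ends of the path at ωB97M-V/def2-TZVP//B3LYP-D3(BJ)/def2-SVP in the gas phase.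

There remain the four guesses, taken one at a time. On the height: the blind forecast of 85.0 kcal/mol for the barrier in electronic energy above the minimum at the reactant end of the path at ωB97M-V/def2-TZVP//B3LYP-D3(BJ)/def2-SVP in the gas phase came out 18.4 kcal/mol too low. On the place of the saddle point along the path: the blind forecast that the transition state would be late holds: the transition state is late. On the nitrogen-nitrogen distance: the blind forecast of 1.95 Å for N5-N4 at the transition state came out 0.11 Å too long, which counts as a hit. On the carbon-nitrogen distance: the forecast of 2.05 Å for C3-N2 came out 0.76 Å too short.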